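Start with the groups on the reacting atoms, as drawn in this step: `COC(=O)[CH:2]=[N+:5]=[N-:4].C[C:3](C1CC1)=[S:8]>>COC(=O)[C@H:2]1[N:5]=[N:4][C@@:3](C)(C2CC2)[S:8]1`. As drawn, from left to right, this step is a 1,3-dipolar cycloaddition of a diazo compound to a thiocarbonyl group. What do you see on the left? The diazo compound carries one hydrogen and a methyl ester group on C2, and its chain runs from C2 through N5 to N4, with a formal plus charge on N5 and a formal minus charge on N4. And its partner? In this thiocarbonyl compound C3 is double-bonded to S8, and C3 bears a methyl group and a cyclopropyl group, a ring of three carbons. What stands on the right? One molecule, built on a ring of five atoms, in the order C2, N5, N4, C3, S8, and neither N5 nor N4 has a formal charge there. Which bonds are new? C2-S8 forms, and N4-C3 forms. Is any pair of atoms parted? No: C2-N5 drops to a single bond, and S8-C3 drops to a single bond. What else does the drawing of the product tell you? C2 and C3 are both stereocentres, each with its configuration drawn. The geometries come from B3LYP-D3(BJ)/def2-SVP and stay the same at both levels; the comparison is of electronic energies in the gas phase; each reaction energy is taken between the separate, relaxed molecules of the two sides. For this step the calculation gives a reaction energy of -19.5 kcal/mol at B3LYP-D3(BJ)/def2-SVP and of -15.0 kcal/mol at B3LYP-D3(BJ)/def2-TZVP: a shift of +4.5 kcal/mol. Among the 71 steps counted for this class, shifts run from +2.7 kcal/mol to +4.6 kcal/mol in eight cases of ten, with a median of +3.5 kcal/mol; among those counted, this step lies inside that span. As to a further step of the class, its reaction energy at B3LYP-D3(BJ)/def2-SVP plus 3.5 kcal/mol stands for the one at B3LYP-D3(BJ)/def2-TZVP; the margin is 1.1 kcal/mol, that span's farthest reach from its median; the margin tells how well the one level can stand in for the other in this class, not how accurate either is. Applied to this step, the rule turns -19.5 kcal/mol into -16.0 kcal/mol (plus 3.5 kcal/mol); the calculation at B3LYP-D3(BJ)/def2-TZVP has -15.0 kcal/mol, a gap of 1.0 kcal/mol, inside the margin. B3LYP-D3(BJ)/def2-TZVP puts this step's reaction energy too high: on the same geometries ωB97M-V/def2-TZVP gives -24.2 kcal/mol.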